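The drawn molecule `COc1ccc([C:2]2=[CH:3][C@H:4](C)[N:7]=[N:1][CH2:6]2)cc1` has a six-membered ring. Two of its atoms, N1 and N7, stand side by side and share a double bond. N7 is bonded to C4 and N1 to C6: the two bonds to be broken sit on either side of the nitrogen pair. C4 carries a methyl group and a hydrogen and is a stereocentre. C6 is a plain methylene. C2, the neighbour of C6, carries the para-methoxyphenyl group and shares the ring's carbon-carbon double bond with C3, which holds a hydrogen. C4 stands two ring bonds from C2.

What must change for the ring to lose its nitrogen atoms? C4-N7 breaks and C6-N1 breaks. N1-N7 ends as the triple bond of the nitrogen molecule. C4-C3 rises to a double bond, C2-C6 rises to a double bond, and C3-C2 drops to a single bond. The carbon skeleton leaves as a diene, and this diene comes in two forms.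

On the Z-alkene path the diene is `[CH2:6]=[C:2](/[CH:3]=[CH:4]\C)c1ccc(OC)cc1`; on the E-alkene path it is `[CH2:6]=[C:2](/[CH:3]=[CH:4]/C)c1ccc(OC)cc1`. Both paths break the same two bonds, and the fork lies at the C4-C3 double bond of the product. The methyl group on C4 and the C2 unit on C3 stand on the same side of that bond in the Z-alkene and on opposite sides in the E-alkene. Three questions stand open. How far have the breaking bonds come at each transition state? How high is each barrier? What sets the two transition states apart?

The two breaking bonds have different neighbours: a methyl-bearing carbon on one side, a methylene beside the aryl-bearing carbon on the other. Do they part at one pace? The charges are IAO charges and the bond orders are of Wiberg's kind, in the IAO basis, at B3LYP-D3(BJ)/def2-SVP. Take the Z-alkene path. There, C6-N1 has made 40% of its change in bond order at the Z-alkene transition state, and at the Z-alkene transition state, C4-N7 and C6-N1 are about equally far along.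

The E-alkene path starts from the same ring, and the same question goes to the same bond. In the calculation, C6-N1 has made 34% of its change in bond order at the E-alkene transition state.

How high does each path go from the common reactant? Barriers are counted from the reactant at its lowest located minimum; unless something else is named they are given in electronic energy, in the gas phase, at ωB97M-V/def2-TZVP//B3LYP-D3(BJ)/def2-SVP. The computed pair of transition states gives this comparison: going from the E-alkene path to the Z-alkene path raises the barrier in electronic energy above the reactant at its lowest located minimum at ωB97M-V/def2-TZVP//B3LYP-D3(BJ)/def2-SVP in the gas phase by 5.6 kcal/mol, from 12.9 kcal/mol to 18.5 kcal/mol. With both barriers in the open, the E-alkene path is favoured over the Z-alkene path, of the paths computed.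

What separates the two saddle points in their bonds and atoms? The one bond whose progress differs between them is C6-N1, and the share of its change in bond order that C6-N1 has made at the E-alkene transition state, 34%, is smaller than that at the Z-alkene transition state, 40%. Turning to the remaining reacting atoms and the other breaking bond, the two paths are about the same in the share of its change in bond order that C4-N7 has made, the charge on C4, the charge on C6, the charge on N1 and the charge on N7, all at the transition state.

Both paths end in a diene and a nitrogen molecule, and the two dienes differ in the arrangement at one double bond. How do the two product sides compare? The reaction energy in electronic energy between the separate, relaxed molecules of the two sides at ωB97M-V/def2-TZVP//B3LYP-D3(BJ)/def2-SVP in the gas phase on the E-alkene path, -35.1 kcal/mol, is lower than that on the Z-alkene path, -32.8 kcal/mol.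

And the barriers at the level on which the structures were optimised? The barrier in electronic energy above the reactant at its lowest located minimum at B3LYP-D3(BJ)/def2-SVP in the gas phase on the E-alkene path, 9.5 kcal/mol, is lower than that on the Z-alkene path, 14.6 kcal/mol.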